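Which groups sit at the reacting atoms can be read off the reaction as drawn, `CC(C)(CC#N)[C:3]#[CH:5].C[S:1][OH:2]>>CC(C)(CC#N)/[CH:3]=[CH:5]/[S@@:1](C)=[O:2]`. The step drawn here, read from left to right, is a syn addition of a sulfenic acid to an alkyne over five centres, giving the vinyl sulfoxide. The alkyne `[CH:5]#[C:3]C(C)(C)CC#N` is terminal: C5 carries one hydrogen of its own, and C3 is bonded to a quaternary carbon that bears two methyl groups and a methylene group ending in a cyano group. In the sulfenic acid `C[S:1][OH:2]`, S1 bears a methyl group and is singly bonded to O2, and O2 bears H2. Two bonds form and one breaks. O2-H2 breaks, and C3-H2 forms, placing the hydrogen on the alkyne carbon that carries the quaternary centre. C5-S1 forms at the terminal alkyne carbon. In the product, C3-C5 is drawn as a double bond, with the quaternary carbon on C3 and the sulfur on C5 trans across it. S1 now bears the methyl group, C5 and a doubly drawn O2.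

Barriers from the separated molecules, in electronic energy, in the gas phase, on geometries optimised at B3LYP-D3(BJ)/def2-SVP. Between B3LYP-D3(BJ)/def2-SVP and ωB97M-V/def2-TZVP this step's barrier moves by +5.7 kcal/mol: from 8.6 kcal/mol to 14.3 kcal/mol. The median move among 338 steps of its class computed alike is +6.1 kcal/mol; eight of ten of those steps lie between +5.4 kcal/mol and +6.8 kcal/mol: this step lies inside that span. Take the barrier at B3LYP-D3(BJ)/def2-SVP of a next step computed alike and add the median of its class; the barrier at ωB97M-V/def2-TZVP should lie within 0.7 kcal/mol of that: in eight of ten cases or more a counted step stayed within the allowance. The bare distance between this step's two barriers is 5.7 kcal/mol; the sum with the median, 14.7 kcal/mol, is 0.4 kcal/mol off, within the allowance. The 338 steps counted include this step.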